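Let us start where the forecaster starts, with nothing but the drawing on the board. On seeing it, the forecaster thought of a ring that comes apart into a two-atom and a three-atom fragment, with nothing handed over between them.

We write the step out: `C[CH:1]1[CH2:9][NH:5][NH:7][C:4]1(C)C>>[H]/[N:5]=[NH+:7]/[C-:4](C)C.C[CH:1]=[CH2:9]`. The reactant `C[CH:1]1[CH2:9][NH:5][NH:7][C:4]1(C)C` is a saturated five-membered ring with two neighbouring nitrogen atoms. C4 carries two methyl groups and C1 carries one. Two ring bonds break, C4-C1 and C9-N5. What remains is `C=CC` on one side and `[H]/[N:5]=[NH+:7]/[C-:4](C)C` on the other, drawn with a negative formal charge on C4 and a positive one on N7.

Now the reasoning toward the height of the climb. The forecaster argued that opening a saturated ring of this size would give back next to nothing. The alkene fragment was thought to be an ordinary, harmless product. The forecaster judged that the three-atom fragment would be costly, since its two methyl groups should push electron density onto a carbon that already bears the negative charge (probably a mistaken reason, as in this dipole that charge lies mainly on the end nitrogen, and the methyl groups should stabilise the iminium-like carbon). A product side that poor should mean a steep climb, and the forecaster expected the barrier to be correspondingly high.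

Next, where along the way the saddle point would sit. The forecaster reasoned that a step climbing so steeply should have a transition state resembling the fragments, with both breaking bonds considerably stretched.

Then the two lengths. The forecaster pictured C4-C1 as the weaker link, joining a fully substituted carbon to a tertiary one, and expected it to be the more stretched of the two. The forecaster thought that nitrogen would keep hold of its carbon until the new double bond had taken shape, so C9-N5 should be the less stretched.

So much for what the drawing suggests; we turn to the calculation, and we begin with geometry. In the optimised ring we find C4-C1 at 1.58 Å at the reactant end of the path and C9-N5 at 1.46 Å. At the saddle point, which has a single imaginary frequency of 397i cm-1, the carbon-carbon bond comes out with C4-C1 at 2.34 Å at the transition state. On this bond, the forecast of 2.30 Å for C4-C1 is 0.04 Å shorter than the calculated value and counts as a hit. The carbon-nitrogen bond is found with C9-N5 at 2.21 Å. The forecast of 2.05 Å for C9-N5 is 0.16 Å shorter than the calculated value.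

How is the motion across the saddle shared between the two? In the computed mode, of the stretching of the two breaking bonds in the imaginary mode, C4-C1 makes up 52%.

Before we ask how much bonding is left, a word on the bookkeeping: the bond orders are of Wiberg's kind, in the IAO basis and the charges are IAO charges, at B3LYP-D3(BJ)/def2-SVP. The two breaking bonds keep a bond order of 0.31 for C4-C1 at the transition state and a bond order of 0.37 for C9-N5. Around them, the electrons are already being redistributed, with a bond order of 1.32 for C4-N7 and a bond order of 1.57 for C1-C9. Counted as progress, C4-C1 has made 68% of its change in bond order, and C9-N5 has made 65% of its change in bond order. Along the whole way, along the path C4-C1 and C9-N5 change together, and the analysis assigns a synchronicity of 0.97 at the transition state. As to the place of the saddle point, the blind forecast that the transition state would be late holds: the saddle point is late.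

That leaves the energy, and we need a convention on the board: unless something else is named, an energy here is an electronic energy at ωB97M-V/def2-TZVP on geometries from B3LYP-D3(BJ)/def2-SVP in the gas phase, and a barrier is counted from the minimum at the reactant end of the path. The fragments at the product end cost us a 45.1 kcal/mol reaction energy in electronic energy between the minima at the two ends of the path at ωB97M-V/def2-TZVP//B3LYP-D3(BJ)/def2-SVP in the gas phase. For the climb itself the calculation finds a barrier of 59.1 kcal/mol in electronic energy above the minimum at the reactant end of the path at ωB97M-V/def2-TZVP//B3LYP-D3(BJ)/def2-SVP in the gas phase. Set against that number, the blind forecast of 52.0 kcal/mol for the barrier in electronic energy above the minimum at the reactant end of the path at ωB97M-V/def2-TZVP//B3LYP-D3(BJ)/def2-SVP in the gas phase lies 7.1 kcal/mol under the calculated value.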